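Which groups sit on the reacting atoms of `C[N+:6](C)([O-:3])[CH2:7]/[CH:4]=[CH:8]/C(F)(F)F>>C[N:6](C)[O:3][C@@H:8](C(F)(F)F)[CH:4]=[CH2:7]`? N6 bears two methyl groups and the oxide oxygen O3, with a formal positive charge on N6 and a formal negative charge on O3. C7 is a methylene end joined to N6. C4 carries one hydrogen and is double-bonded to C8, and C8 bears the trifluoromethyl group.

The step drawn here, read from left to right, is a [2,3]-Meisenheimer rearrangement of an allylic amine oxide.

What has to change? C8-O3 forms, C7-N6 breaks, C8-C4 drops to a single bond, and C4-C7 rises to a double bond.

What might the structures alone suggest about the cost? The forecaster reasoned that the pull of the trifluoromethyl group would make C8 a good acceptor for the oxide. It reasoned that the two methyl groups would make the oxide a stronger nucleophile and the nitrogen a reasonable leaving group. It expected a net acceleration over an unsubstituted allyl case. And the energy of the whole step? The forecaster argued that a weak dipolar nitrogen-oxygen bond and a carbon-nitrogen bond would be traded for a strong carbon-oxygen bond and a neutral nitrogen-oxygen single bond. It thought the disappearance of charge separation would be worth a great deal. The terminal alkene of the product should count against this. The forecaster concluded that the step would release energy.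

What will each number refer to? The setting, unless another is named: electronic energy, ωB97M-V/def2-TZVP//B3LYP-D3(BJ)/def2-SVP, the gas phase, with a barrier measured from the reactant at its lowest located minimum.

How high is the saddle point? The calculation gives a barrier of 20.3 kcal/mol in electronic energy above the reactant at its lowest located minimum at ωB97M-V/def2-TZVP//B3LYP-D3(BJ)/def2-SVP in the gas phase. The blind forecast of 19.0 kcal/mol for the barrier in electronic energy above the reactant at its lowest located minimum at ωB97M-V/def2-TZVP//B3LYP-D3(BJ)/def2-SVP in the gas phase proved 1.3 kcal/mol too low, which counts as a hit.

What do the vibrations at the two ends contribute? The next figure is a barrier of 18.9 kcal/mol in electronic energy with zero-point energy above the reactant at its lowest located minimum at ωB97M-V/def2-TZVP//B3LYP-D3(BJ)/def2-SVP in the gas phase. The enthalpy of activation is the heat content of the saddle point minus that of the reactant, where heat content means electronic energy plus zero-point and thermal energy plus the pressure-volume term. On that scale the step has a barrier of 18.7 kcal/mol in enthalpy above the reactant at its lowest located minimum at ωB97M-V/def2-TZVP//B3LYP-D3(BJ)/def2-SVP in the gas phase. Does free energy tell another story? Next in line stands a barrier of 19.9 kcal/mol in free energy (harmonic, 1 atm) above the reactant at its lowest located minimum at ωB97M-V/def2-TZVP//B3LYP-D3(BJ)/def2-SVP in the gas phase. Does the handling of the soft vibrations matter? The answer comes as a barrier of 19.4 kcal/mol in free energy (low modes after Grimme, 1 atm) above the reactant at its lowest located minimum at ωB97M-V/def2-TZVP//B3LYP-D3(BJ)/def2-SVP in the gas phase. And the standard state? The remaining entries are a barrier of 19.9 kcal/mol in free energy (harmonic, 1 M) above the reactant at its lowest located minimum at ωB97M-V/def2-TZVP//B3LYP-D3(BJ)/def2-SVP in the gas phase and a barrier of 19.4 kcal/mol in free energy (low modes after Grimme, 1 M) above the reactant at its lowest located minimum at ωB97M-V/def2-TZVP//B3LYP-D3(BJ)/def2-SVP in the gas phase.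

Where does the step lead? The path ends with a reaction energy of -13.2 kcal/mol in electronic energy between the minima at the two ends of the path at ωB97M-V/def2-TZVP//B3LYP-D3(BJ)/def2-SVP in the gas phase. The same path shows a reaction energy of -15.4 kcal/mol in electronic energy between the minima at the two ends of the path at B3LYP-D3(BJ)/def2-SVP in the gas phase. The step has a reaction energy of -13.5 kcal/mol in electronic energy between the reactant and the product, each at its lowest located minimum at ωB97M-V/def2-TZVP//B3LYP-D3(BJ)/def2-SVP in the gas phase. For the whole step, the blind forecast of -27.0 kcal/mol for the reaction energy in electronic energy between the reactant and the product, each at its lowest located minimum at ωB97M-V/def2-TZVP//B3LYP-D3(BJ)/def2-SVP in the gas phase proved 13.5 kcal/mol too low.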